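The ring of reacting atoms at the saddle point of `C[S@:3](=O)[O:4][CH2:2][C:7](CC#N)=[CH2:6]>>C[S:3](=O)([CH2:6][C:7](CC#N)=[CH2:2])=[O:4]` has five members: S3, O4, C2, C7 and C6. The step drawn here, read from left to right, is a [2,3] rearrangement of an allyl sulfinate to an allyl sulfone. The reactant `[CH2:6]=[C:7](CC#N)[CH2:2][O:4][S@:3](C)=O` is a sulfinate ester. Its sulfur S3 carries a methyl group, a terminal oxygen drawn with a double bond and the singly bound O4, and it is drawn as a stereocentre of defined configuration. O4 is bonded to the methylene carbon C2, which is attached to C7. C7 bears a cyanomethyl group and a double bond to the terminal methylene carbon C6. In the step the new bond C6-S3 forms and C2-O4 breaks. C7-C2 rises to a double bond, C6-C7 drops to a single bond, and O4-S3 rises to a double bond. The product `[CH2:2]=[C:7](CC#N)[CH2:6][S:3](C)(=O)=[O:4]` is a sulfone: S3 now bears two doubly bound oxygens, the methyl group and C6, and it is no stereocentre as drawn, while C2 is now the terminal methylene carbon of the alkene. B3LYP-D3(BJ)/def2-SVP, gas phase, for energies, geometries and harmonic frequencies alike; in this class one molecule passes through the saddle point, and both barriers count from the reactant at its lowest located minimum. At absolute zero the vibrations still hold energy, the zero-point energy; its change up to the saddle point corrects the electronic barrier. With zero-point energy the barrier of this step reads 37.1 kcal/mol, in electronic energy 38.5 kcal/mol: they differ by the correction, -1.4 kcal/mol. Four in five corrections among 98 counted steps of this class fall between -1.5 kcal/mol and -0.9 kcal/mol; the median is -1.2 kcal/mol; the step told here lies inside that range. The class's lesson for a further step: electronic barrier less 1.2 kcal/mol for the barrier with zero-point energy; a margin of 0.3 kcal/mol covered at least four in five counted steps. Applied here the rule yields 37.3 kcal/mol, the calculation 37.1 kcal/mol; that leaves 0.2 kcal/mol, which is inside the margin.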